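Look at the two molecules as drawn, and you can see what sits on each reacting atom. In `O=[C:7]=[CH:2]F`, C7 carries a doubly bonded oxygen and is double-bonded to C2, while C2 carries a fluorine and a hydrogen. In `CC(C)[CH:6]=[O:8]`, C6 carries a hydrogen and an isopropyl group and is double-bonded to O8. What has to change? Two bonds form, C2-C6 and C7-O8. C2-C7 drops to a single bond, and so does C6-O8. In the product, `CC(C)[C@@H:6]1[O:8][C:7](=O)[C@@H:2]1F`, you can trace a four-membered ring through C2, C7, O8 and C6.

The saddle point of this step and the minima on both sides were optimised at B3LYP-D3(BJ)/def2-SVP, and every other level you meet here is a single point on those geometries. Two questions are open. How high is the barrier at each level? And how far does the number differ from level to level?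

Let us fix the convention: unless something else is named, an energy here is an electronic energy at B3LYP-D3(BJ)/def2-SVP in the gas phase, and a barrier is counted from the separated molecules. At the geometry's own level, the calculation yields a barrier of 12.6 kcal/mol in electronic energy above the separated molecules at B3LYP-D3(BJ)/def2-SVP in the gas phase. Now change the functional and keep the basis set: on the same geometries you get a barrier of 10.1 kcal/mol in electronic energy above the separated molecules at PBE0-D3(BJ)/def2-SVP//B3LYP-D3(BJ)/def2-SVP in the gas phase. Then change the basis set as well, and you arrive at a barrier of 13.1 kcal/mol in electronic energy above the separated molecules at PBE0-D3(BJ)/def2-TZVP//B3LYP-D3(BJ)/def2-SVP in the gas phase.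

What about the step as a whole, from the two molecules to the ring? The geometry's own level has a reaction energy in electronic energy between the separate, relaxed molecules of the two sides at B3LYP-D3(BJ)/def2-SVP in the gas phase that comes to -45.3 kcal/mol. The second level brings a reaction energy in electronic energy between the separate, relaxed molecules of the two sides at PBE0-D3(BJ)/def2-SVP//B3LYP-D3(BJ)/def2-SVP in the gas phase that comes to -53.4 kcal/mol. The third level gives a reaction energy in electronic energy between the separate, relaxed molecules of the two sides at PBE0-D3(BJ)/def2-TZVP//B3LYP-D3(BJ)/def2-SVP in the gas phase that comes to -48.7 kcal/mol.

Now set each single point against the geometry's own level, in the same order. What does the second level do to the barrier? In electronic energy in the gas phase, the change from B3LYP-D3(BJ)/def2-SVP to PBE0-D3(BJ)/def2-SVP//B3LYP-D3(BJ)/def2-SVP lowers the barrier, counted from the separated molecules, by 2.4 kcal/mol. And the third? Here, in electronic energy in the gas phase, the change from B3LYP-D3(BJ)/def2-SVP to PBE0-D3(BJ)/def2-TZVP//B3LYP-D3(BJ)/def2-SVP moves the barrier, counted from the separated molecules, by 0.5 kcal/mol, which counts as about the same.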